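Student: In `COC(=O)[C:5]1=[C:1](c2ccc([N+](=O)[O-])cc2)[CH2:6][C:2](=[O:8])[CH2:9]1>>COC(=O)[C:5]([C:1](c1ccc([N+](=O)[O-])cc1)=[CH2:6])=[CH2:9].[C-:2]#[O+:8]`, which bonds have to be made and which broken, and what is each molecule on the two sides?

Tutor: C6-C2 and C9-C2 are the two bonds that break. The step drawn here, read from left to right, is a cheletropic loss of carbon monoxide from a cyclic ketone to a diene. Start on the left of the arrow. The reactant is a cyclic ketone with a five-membered all-carbon ring, and that ring holds one carbon-carbon double bond. The carbonyl carbon is C2, with O8 as its oxygen. C2 is joined to the two ring methylene carbons, C6 and C9. The ring double bond lies between C1 and C5. C1 is bonded to C6 and carries a phenyl ring with a nitro group in the para position. C5 is bonded to C9 and carries a methyl ester group.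

On the right of the arrow stand two separate molecules. One is the open-chain diene, whose four-carbon backbone runs C9, C5, C1, C6, with C9 and C6 as its methylene ends; the ester group stands on C5 and the nitrophenyl group on C1. The other is carbon monoxide, made of C2 and O8 alone, drawn with a triple bond, a formal negative charge on C2 and a formal positive charge on O8.

No pair of atoms is newly joined: what is new on the product side is bond order. C6-C1 rises to a double bond, and C5-C9 rises to a double bond. C1-C5 drops to a single bond. C2-O8, drawn double in the ketone, is drawn triple in carbon monoxide.

The comparison is of electronic energies in the gas phase; the two levels differ in how the energy is computed, not in the structures: the geometries are those of B3LYP-D3(BJ)/def2-SVP; by reaction energy is meant the difference between the separate, relaxed molecules of the two sides. This step's reaction energy reads 29.2 kcal/mol at B3LYP/def2-SVP and 31.6 kcal/mol at B3LYP-D3(BJ)/def2-SVP; the shift is +2.4 kcal/mol. For this class (454 counted steps), the median shift is +3.7 kcal/mol and eight of ten fall between +2.7 kcal/mol and +4.2 kcal/mol; this step, one of those counted, lies under that span. For a further step in this class, its reaction energy at B3LYP/def2-SVP plus 3.7 kcal/mol stands for the one at B3LYP-D3(BJ)/def2-SVP; 1.0 kcal/mol is the margin, that span's farthest reach from its median; the margin tells how well the one level can stand in for the other in this class, not how accurate either is. Applied to this step, the rule turns 29.2 kcal/mol into 32.9 kcal/mol (plus 3.7 kcal/mol); the value computed at B3LYP-D3(BJ)/def2-SVP is 31.6 kcal/mol, a gap of 1.3 kcal/mol, outside the margin. For steps of this kind the more reliable ωB97M-V/def2-TZVP puts the reaction energy about 5 kcal/mol lower than B3LYP-D3(BJ)/def2-SVP does, which would make it about +27 kcal/mol for this step.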